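The bonds to be made in `CC[C:5](C)=[C:8]=O.C1C[CH:3]=[CH:2]1>>CC[C@:5]1(C)[C:8](=O)[C@@H:2]2CC[C@H:3]12` are C5-C3 and C8-C2, and the bonds that give up order are C5-C8 and C2-C3, each of which drops to a single bond. The step drawn here, read from left to right, is a [2+2] cycloaddition of a ketene with an alkene to a cyclobutanone.

The ketene is `CC[C:5](C)=[C:8]=O`. C8 stands between C5 and the oxygen atom, doubly bonded to each, and carries no other substituent. C5 carries an ethyl group and a methyl group, and it has no hydrogen.

The alkene is cyclobutene, `[CH:3]1=[CH:2]CC1`. C2 and C3 are its two alkene carbons, each bearing one hydrogen, and the other two ring atoms are methylene groups, one attached to C2 and one attached to C3. The ring carries no substituent, so C2 and C3 are equivalent in the unlabelled molecule and the labels alone tell them apart.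

C5-C3 forms between the substituted ketene carbon and one alkene carbon. C8-C2 forms between the central ketene carbon and the other alkene carbon. The ethyl group, the methyl group, the oxygen atom and the two methylene groups stay attached to the same atoms as in the reactants.

The product, `CC[C@:5]1(C)[C:8](=O)[C@@H:2]2CC[C@@H:3]21`, has a new four-membered ring through C5, C8, C2 and C3, fused to the original ring at C2-C3. C5 now bears the ethyl group, the methyl group, C8 and C3, and it is drawn as a stereocentre. C8 is a ketone carbon bonded to C5 and C2. C2 and C3 each keep one hydrogen and are also drawn as stereocentres.

In this class two molecules meet at the saddle point; level, geometries and harmonic frequencies: B3LYP-D3(BJ)/def2-SVP; ideal gases, 298.15 K, 1 atm each; barriers count from the separated molecules. The Gibbs free energy of activation is the electronic barrier plus the changes in zero-point energy and thermal enthalpy, plus the entropy term, which is minus the temperature times the change in entropy. The barrier goes from 14.9 kcal/mol in electronic energy to 29.0 kcal/mol in free energy: by +14.1 kcal/mol. By itself the entropy term is +13.7 kcal/mol: two molecules that moved freely are one unit at the saddle point, and that motion is now vibration. Over 86 counted reactions of the class: a median of +14.1 kcal/mol, +12.9 kcal/mol to +14.9 kcal/mol for four in five; here it lies inside that range. For a further reaction of the class: its electronic barrier plus 14.1 kcal/mol, margin 1.2 kcal/mol: enough in at least four of five counted reactions. Here: 14.9 kcal/mol plus 14.1 kcal/mol makes 29.0 kcal/mol, against 29.0 kcal/mol computed: 0.0 kcal/mol apart, inside the margin.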